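`C[C:4]1([CH2:1]N)C[N:7]1[N:2]=[CH2:8]`

Two bonds have to break and one has to be made. C1-H1 breaks and C4-N7 breaks, while C8-H1 forms. The reactant `C[C:4]1([CH2:1]N)C[N:7]1[N:2]=[CH2:8]` carries a three-membered ring that holds C4 and N7, and N7 bears the exocyclic N2, itself doubly bonded to the methylene carbon C8. C1, attached to C4, holds an amino group and the hydrogen H1 that is to move. In the product `C/[C:4](C/[N:7]=[N:2]/[CH3:8])=[CH:1]/N` the small ring is gone and C8 has become a methyl carbon. As drawn, C4-C1 rises to a double bond, N7-N2 rises to a double bond, and C8-N2 drops to a single bond. At the saddle point the reacting atoms C1, H1, C8, N2, N7 and C4 form a ring of six atoms.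

The saddle point and the minima on both sides were optimised at B3LYP-D3(BJ)/def2-SVP in the gas phase; every other level enters as a single point on those geometries. How high is the barrier, and by how much does the number move when the level is changed? On conventions: what follows is electronic energy at B3LYP-D3(BJ)/def2-SVP in the gas phase wherever nothing else is named, with each barrier counted from the minimum at the reactant end of the path.

Across the four levels, the barrier in electronic energy above the minimum at the reactant end of the path in the gas phase, always with the saddle point and the minima on both sides as optimised at B3LYP-D3(BJ)/def2-SVP, comes to 34.7 kcal/mol at B3LYP-D3(BJ)/def2-SVP, 35.5 kcal/mol at B3LYP/def2-SVP, 39.6 kcal/mol at M06-2X/def2-TZVP and 38.8 kcal/mol at ωB97M-V/def2-TZVP.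

The reaction energies are a separate matter. With the geometry's own level the calculation gives a reaction energy in electronic energy between the minima at the two ends of the path at B3LYP-D3(BJ)/def2-SVP in the gas phase that comes to -21.7 kcal/mol. When the dispersion term is left out, the calculation gives a reaction energy in electronic energy between the minima at the two ends of the path at B3LYP/def2-SVP//B3LYP-D3(BJ)/def2-SVP in the gas phase that comes to -22.7 kcal/mol. The third level in the series yields a reaction energy in electronic energy between the minima at the two ends of the path at M06-2X/def2-TZVP//B3LYP-D3(BJ)/def2-SVP in the gas phase that comes to -17.4 kcal/mol. The fourth yields a reaction energy in electronic energy between the minima at the two ends of the path at ωB97M-V/def2-TZVP//B3LYP-D3(BJ)/def2-SVP in the gas phase that comes to -19.6 kcal/mol.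

There remain the shifts of the barrier against the geometry's own level, taken in the same order. For the dispersion term, at B3LYP-D3(BJ)/def2-SVP, in electronic energy, the D3(BJ) dispersion term moves the barrier, counted from the minimum at the reactant end of the path, by 0.8 kcal/mol, which counts as about the same. According to the calculation, going from B3LYP-D3(BJ)/def2-SVP to M06-2X/def2-TZVP//B3LYP-D3(BJ)/def2-SVP, in electronic energy in the gas phase, raises the barrier, counted from the minimum at the reactant end of the path, by 4.9 kcal/mol. Finally, going from B3LYP-D3(BJ)/def2-SVP to ωB97M-V/def2-TZVP//B3LYP-D3(BJ)/def2-SVP, in electronic energy in the gas phase, raises the barrier, counted from the minimum at the reactant end of the path, by 4.1 kcal/mol.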